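`C[Si](C)(C)/[CH:6]=[CH:8]/[CH:9]=[CH2:2].N#C[C:3]#[CH:5]>>C[Si](C)(C)[C@H:6]1[CH:8]=[CH:9][CH2:2][C:3](C#N)=[CH:5]1`

`Fc1ccc(/[CH:6]=[CH:8]/[CH:9]=[CH2:2])cc1.N#C[C:3]#[CH:5]>>N#C[C:3]1=[CH:5][C@H:6](c2ccc(F)cc2)[CH:8]=[CH:9][CH2:2]1`

Each of the two reactions drawn here, read from left to right, is a Diels-Alder reaction with an alkyne as the dienophile.

The single change between the two: the trimethylsilyl member has a trimethylsilyl group on C6, and the 4-fluorophenyl member has a 4-fluorophenyl group on that atom. In the trimethylsilyl member, silicon is bonded straight to C6 and carries three methyl groups. In the 4-fluorophenyl member, a carbon of the benzene ring is bonded to C6, with fluorine para to it. Each diene is an open chain of four carbons, C2, C9, C8 and C6, with a methylene end at C2 and the substituted end at C6. C2-C9 and C8-C6 are drawn double, C9-C8 single. The partner in both members is cyanoacetylene: C3 and C5 are joined by a triple bond, with a cyano group on C3 and a hydrogen on C5.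

Both reactions change the same bonds. C2-C3 forms, joining the methylene end to the alkyne carbon that bears the cyano group. C6-C5 forms, joining the substituted end to the alkyne carbon that bears hydrogen. No bond breaks outright. C2-C9 drops to a single bond, C8-C6 drops to a single bond, C9-C8 rises to a double bond, and C3-C5, triple in the alkyne, is double in the product. The changed group sits directly on C6, an atom that gains a bond.

Each product is a six-membered ring of C2, C3, C5, C6, C8 and C9, with ring double bonds at C3-C5 and C9-C8. C2 is a ring methylene, the cyano group stays on C3, and C6 is a stereocentre carrying hydrogen and the changed group.

A barrier means, for both members, the height above the separated molecules; the numbers compared are electronic energies at B3LYP-D3(BJ)/def2-SVP; two barriers that lie 1.0 kcal/mol or less apart count as too close to call; the geometries come from the gas phase for both media.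

For the trimethylsilyl member the barrier in the gas phase is 13.6 kcal/mol, for the 4-fluorophenyl member it is 14.1 kcal/mol: 0.5 kcal/mol apart, and so too close to call.

In a conductor-like polarizable continuum model of acetonitrile the barrier is 12.9 kcal/mol for the trimethylsilyl member and 14.0 kcal/mol for the 4-fluorophenyl member: the two lie 1.1 kcal/mol apart, and the trimethylsilyl member has the lower barrier.

With the change of medium the trimethylsilyl member's barrier moves by -0.7 kcal/mol and the 4-fluorophenyl member's by -0.1 kcal/mol; taken as the 4-fluorophenyl member's barrier less the trimethylsilyl member's, the gap is +0.5 kcal/mol in the gas phase and +1.1 kcal/mol in the conductor-like model of acetonitrile, a move of 0.6 kcal/mol.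

Among 195 counted pairs that 214 reactions of the class form, the sizes of the moves have these medians: 0.7 kcal/mol for a barrier, 0.5 kcal/mol for a gap; for eight of ten gaps the move is 0.9 kcal/mol or less; where the gap is called in the gas phase, in 122 pairs, the order holds in the conductor-like model of acetonitrile in 108, turns in none and is too close to call in 14; the class's count takes in this pair too.

Where a further pair of the class comes in, the estimate of the gap in the conductor-like model of acetonitrile is the gap in the gas phase, to within 0.9 kcal/mol in eight cases of ten; against a gap's 0.5 kcal/mol, a barrier's own median move is 0.7 kcal/mol: more, but not twice as much; none of these numbers says how accurate the continuum model is.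

This pair's gap moves by 0.6 kcal/mol, within the allowance of 0.9 kcal/mol; in the gas phase the two are too close to call; in the conductor-like model of acetonitrile the trimethylsilyl member has the lower barrier.

How often such an estimate holds was counted on some computed cases of the class; for further cases it may hold less often.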